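Take nothing on trust, not even the drawing: read it atom by atom. One partner is `CCOC(=O)[C:2]#[N+:5][O-:7]`. Its C2 carries the ester group, and C2 is triple-bonded to N5. N5 carries O7; the drawing puts a formal positive charge on N5 and a formal negative charge on O7. The other partner is `COC[C:9]#[CH:3]`. Its C9 carries the methoxymethyl group, and C3, the other end of the triple bond, carries a hydrogen. The ester group is bonded to C2 through its carbonyl carbon, and the methoxymethyl group to C9 through its methylene carbon. Nothing else sits on these five atoms.

The reaction as drawn is `CCOC(=O)[C:2]#[N+:5][O-:7].COC[C:9]#[CH:3]>>CCOC(=O)[c:2]1[n:5][o:7][cH:3][c:9]1COC`. As drawn, from left to right, this step is a 1,3-dipolar cycloaddition of a nitrile oxide to an alkyne.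

Read the two sides against each other. C2-C9 forms and O7-C3 forms, and nothing drawn on the left links those pairs. In `CCOC(=O)[c:2]1[n:5][o:7][cH:3][c:9]1COC` the ring runs C2, N5, O7, C3, C9 and back to C2; the ester group stays on C2, the methoxymethyl group on C9 and the hydrogen on C3. That is all the drawing can say. Heights and distances along the way have to come from the calculation. For what comes now, energies are given in electronic energy at B3LYP-D3(BJ)/def2-SVP in the gas phase and a barrier is counted from the complex of the two partners, unless something else is named. Likewise, by bond order is meant the Wiberg bond order in the IAO basis, by charge the IAO charge.

Where on the path does the transition state lie? The transition state lies at 24% of the stretch of the path in which the bonds change. How high does the climb go? The calculation finds a barrier that comes to 14.3 kcal/mol in electronic energy above the complex of the two partners at B3LYP-D3(BJ)/def2-SVP in the gas phase. Right beside it stands a barrier that comes to 17.1 kcal/mol in electronic energy above the complex of the two partners at ωB97M-V/def2-TZVP//B3LYP-D3(BJ)/def2-SVP in the gas phase.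

And the atoms themselves: how far apart are C2 and C9, and how far apart are O7 and C3? 24% of the way along the stretch of the path in which the bonds change, the electronic energy at B3LYP-D3(BJ)/def2-SVP in the gas phase lies 14.3 kcal/mol above the complex of the two partners; C2-C9 measures 2.27 Å (bond order 0.25), O7-C3 measures 2.37 Å (0.19). By bond order, where does that transition state stand? The two forming bonds have made 18% of their change in bond order at the transition state, on average: by that measure (under 40% early, over 60% late) it is early; where it lies on the way, in per cent of the stretch, is another measure. The path runs in one stage.

Back to the same four atoms: what stands between C2 and C9 now, and between O7 and C3? 99% of the way along the stretch of the path in which the bonds change, the electronic energy at B3LYP-D3(BJ)/def2-SVP in the gas phase lies 64.8 kcal/mol below the complex of the two partners; C2-C9 measures 1.50 Å (bond order 1.15), O7-C3 measures 1.44 Å (1.07). At 99% of that stretch the path is not yet at its end: the energy there lies 14.1 kcal/mol above the minimum at the product end of the path. The step has a reaction energy of -78.9 kcal/mol in electronic energy between the minima at the two ends of the path at B3LYP-D3(BJ)/def2-SVP in the gas phase.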